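Look at the groups on the reacting atoms in `C[C:5]#[N+:1][O-:8].COC(=O)[C:9]#[C:2]C(F)(F)F>>COC(=O)[c:9]1[c:5](C)[n:1][o:8][c:2]1C(F)(F)F`. As drawn, from left to right, this step is a 1,3-dipolar cycloaddition of a nitrile oxide to an alkyne. What does the left side hold? The nitrile oxide is a chain of three atoms, C5, N1 and O8, with a methyl group on C5, a triple bond between C5 and N1, a formal positive charge on N1 and a formal negative charge on O8. And its partner? The alkyne has a triple bond between C9 and C2, with a methyl ester group on C9, attached through its carbonyl carbon, and a trifluoromethyl group on C2. What is new on the right? Two bonds form: C5-C9 joins the methyl-bearing carbon to the ester-bearing carbon, and O8-C2 joins the oxygen to the carbon with the trifluoromethyl group. Which bonds are gone? No connection between atoms is lost, but C5-N1 and C9-C2, triple bonds on the left, are ring bonds on the right. The product is a single molecule with a ring of five atoms. In that ring N1 and O8 are neighbours, and the drawing shows no formal charges. The energies are electronic, in the gas phase; the geometries come from B3LYP-D3(BJ)/def2-SVP and stay the same at both levels; reaction energies are differences between the separate, relaxed molecules of the two sides. At M06-2X/def2-TZVP this step's reaction energy is -86.1 kcal/mol; at ωB97M-V/def2-TZVP it is -90.6 kcal/mol: a shift of -4.5 kcal/mol. Among the 231 steps counted for this class, the shift has its median at -4.8 kcal/mol; -5.4 kcal/mol to -3.9 kcal/mol holds eight of ten; this step is among those counted and lies inside that span. As to a further step of the class, take 4.8 kcal/mol off its reaction energy at M06-2X/def2-TZVP to estimate the one at ωB97M-V/def2-TZVP, allowing 0.9 kcal/mol, as far as that span reaches from the median; the margin tells how well the one level can stand in for the other in this class, not how accurate either is. On this step: -86.1 kcal/mol less 4.8 kcal/mol gives -90.9 kcal/mol, against -90.6 kcal/mol at ωB97M-V/def2-TZVP; the difference, 0.3 kcal/mol, is inside the margin.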